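The forecaster thought of the tether before anything else. We put the step on the board: `O=C(C(F)(F)F)[C:3](/[CH:4]=[CH:5]/CCC[CH:6]=[CH2:8])=[CH2:9]>>O=C(C(F)(F)F)[C:3]1=[CH:4][C@@H:5]2CCC[C@H:6]2[CH2:8][CH2:9]1`. The step drawn here, read from left to right, is an intramolecular Diels-Alder reaction.

Let us read the drawing slowly, atom by atom. The trifluoroacetyl group sits on C3, and C9 is the methylene end next to it. C4 carries one hydrogen and is double-bonded to C5. Three methylene units run from C5 to C6, and C6 is double-bonded to the terminal carbon C8. Two bonds form: C5-C6 and C9-C8. C3-C4 rises to a double bond. C5-C4, C3-C9 and C6-C8 each drop to a single bond. The product carries a five-membered ring fused to a six-membered ring, with the trifluoroacetyl group still on its ring carbon.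

Now we follow the forecaster's reasoning from those structures. The forecaster reasoned that the acyl group would leave the diene short of electrons. It judged that the plain terminal alkene would offer no strong electronic match. The forecaster expected the short tether to hold C5 and C6 close, so that C5-C6 would be the shorter of the two new bonds. C9 and C8 should stay further apart, with the acyl group expected to shift bond formation toward the tethered end. The forecaster pictured the trans arrangement as awkward for a three-carbon link. That arrangement should push the barrier above that of a simple pairing of a neutral diene and a terminal alkene. The forecaster concluded that the saddle point would be central, with both new bonds advanced and neither near its final length.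

Let us turn to the calculation and stand at the saddle point itself. The path runs in one stage, and the saddle point has a single imaginary frequency of 435i cm-1.

We begin with the tethered pair of carbons. The optimised structure has a C5-C6 distance of 2.36 Å at the transition state. The forecast of 2.15 Å for C5-C6 turned out 0.21 Å too short.

Next come the two methylene ends on the other side of the new ring. The same structure has a C9-C8 distance of 2.18 Å. The forecast of 2.40 Å for C9-C8 turned out 0.22 Å too long.

How far do these contacts still have to go? At the finished ring the calculation arrives at a C5-C6 distance of 1.55 Å at the product end of the path and a C9-C8 distance of 1.56 Å.

Distances are one measure, and we want a second one for the same point on the path. By bond order is meant the Wiberg bond order in the IAO basis, by charge the IAO charge, at B3LYP-D3(BJ)/def2-SVP. For the two new bonds, the saddle point carries a C5-C6 bond order of 0.26 at the transition state and a C9-C8 bond order of 0.40. Around the old diene we read a C4-C3 bond order of 1.26, a C5-C4 bond order of 1.58 and a C3-C9 bond order of 1.42. Between the two alkene carbons stands a C6-C8 bond order of 1.53.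

Now we can place the saddle point along the way from one end of the path to the other. C5-C6 has covered 27% of the way to its product bond order, and C9-C8 has covered 40% of the way to its product bond order. On average the two forming bonds stand at 34% of their change in bond order. Alongside this we note a synchronicity of 0.80 at the transition state. The blind forecast that the transition state would be central does not hold: the saddle point is early.

That leaves the energy, so we write one more heading on the board and ask how high the climb is. Energies are given in electronic energy at PBE0-D3(BJ)/def2-TZVP//B3LYP-D3(BJ)/def2-SVP in the gas phase and a barrier is counted from the minimum at the reactant end of the path, unless something else is named. Across the whole step we have a reaction energy of -40.5 kcal/mol at PBE0-D3(BJ)/def2-TZVP//B3LYP-D3(BJ)/def2-SVP in the gas phase, in electronic energy, between the minima at the two ends of the path. For the climb itself, one set of structures, the saddle point and the minima on both sides as optimised at B3LYP-D3(BJ)/def2-SVP, gives a barrier in electronic energy above the minimum at the reactant end of the path in the gas phase of 14.4 kcal/mol at B3LYP-D3(BJ)/def2-SVP, 17.0 kcal/mol at B3LYP-D3(BJ)/def2-TZVP, 20.2 kcal/mol at ωB97M-V/def2-TZVP, 21.3 kcal/mol at ωB97X-D/def2-TZVP and 13.8 kcal/mol at PBE0-D3(BJ)/def2-TZVP. The blind forecast of 28.5 kcal/mol for the barrier in electronic energy above the minimum at the reactant end of the path at PBE0-D3(BJ)/def2-TZVP//B3LYP-D3(BJ)/def2-SVP in the gas phase turned out 14.7 kcal/mol too high.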